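I start with what is drawn. `COC(=O)O[C@@H:3]1[CH2:9][N:8]1[N:2]=O>>COC(=O)O[CH:3]=[CH2:9].O=[N+:2]=[N-:8]` The reactant holds a three-membered ring made of two carbons and one nitrogen. The ring atoms are C3, C9 and N8. C3 bears one hydrogen, and it carries the oxygen of a methyl carbonate group. C9 is a plain methylene with only its ring bonds and two hydrogens. N8 has a nitroso group on it: N8 is bonded to N2, and N2 carries the terminal oxygen. The right side shows two molecules. One keeps the carbonate on C3, and there C3-C9 rises to a double bond. The other holds N8, N2 and the oxygen, and there N8-N2 gains double-bond character. So C3-N8 breaks and C9-N8 breaks. I count those two broken bonds and move on. As drawn, from left to right, this step is a cheletropic loss of nitrous oxide from an N-nitrosoaziridine.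

The two ring bonds differ as drawn. C3-N8 ends on the carbon with the carbonate oxygen. C9-N8 ends on the methylene. That leaves open how they part and how high the path climbs. I fix my terms now. What follows is electronic energy at B3LYP-D3(BJ)/def2-SVP in the gas phase wherever nothing else is named, with each barrier counted from the minimum at the reactant end of the path. Also, the charges are IAO charges and the bond orders are of Wiberg's kind, in the IAO basis.

I look at N8 and its two ring bonds. 3% into the stretch of the path in which the bonds change, the electronic energy at B3LYP-D3(BJ)/def2-SVP in the gas phase stands at 11.8 kcal/mol above the minimum at the reactant end of the path; C3-N8 is 1.52 Å long (bond order 0.86), C9-N8 is 1.48 Å long (0.94). For the profile as a whole, the path runs in one stage.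

Do C3-N8 and C9-N8 break together, or one after the other? Along the path C3-N8 changes before C9-N8. I mark each ring bond in turn: C3-N8 reaches half of its change at 39% of the stretch of the path in which the bonds change, and C9-N8 reaches half of its change at 67% of that stretch.

Where does the transition state lie? The transition state comes at 47% of that stretch, and judged by how far the bond changes have come, the transition state is early. Which ring bond has come further at that point? C3-N8 is further along than C9-N8 at the transition state.

How high is that saddle point? In the calculation, the path has a barrier in electronic energy above the minimum at the reactant end of the path at B3LYP-D3(BJ)/def2-SVP in the gas phase that comes to 22.7 kcal/mol. Right beside it I put a barrier in electronic energy above the minimum at the reactant end of the path at ωB97M-V/def2-TZVP//B3LYP-D3(BJ)/def2-SVP in the gas phase that comes to 26.9 kcal/mol.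

I go on along the path and look at C3-N8 and C9-N8 once again. 75% into the stretch of the path in which the bonds change, the electronic energy at B3LYP-D3(BJ)/def2-SVP in the gas phase stands at 12.8 kcal/mol above the minimum at the reactant end of the path; C3-N8 is 2.37 Å long (bond order 0.09), C9-N8 is 1.89 Å long (0.34). At 75% of that stretch the path is not yet at its end: the energy there lies 44.4 kcal/mol above the minimum at the product end of the path. The step has a -31.6 kcal/mol reaction energy in electronic energy between the minima at the two ends of the path at B3LYP-D3(BJ)/def2-SVP in the gas phase.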